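In the reaction `CC(C)CC[CH:7]=[O+:9][BH3-:6]>>CC(C)CC[CH2:7][O:9][BH2:6]`, the reacting carbon C7 is a formyl carbon: it bears one hydrogen and a chain whose methylene group stands directly on C7, with a second methylene group beyond it and an isopropyl group at the end. C7 is double-bonded to O9, which carries a formal positive charge and is joined to boron. That boron, B6, bears three hydrogens, one of them H6, and carries a formal negative charge. The reactant is the adduct of an aldehyde and borane, joined at O9. In the step, H6 moves from boron to carbon: the H6-C7 bond forms, the B6-H6 bond breaks, and C7-O9 drops to a single bond. The product is a neutral alkoxyborane, in which C7 is a methylene carbon bearing the former H6, B6 bears two hydrogens, and neither O9 nor B6 carries a formal charge.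

For this reaction's class there is a card (the numbers of one class's reactions, counted together), made from 44 reactions that we computed ourselves; as drawn, each is a hydride shift from boron to carbon in the Lewis adduct of a borane and a carbonyl compound; they all start from the adduct of an aldehyde whose formyl group stands on a CH2 group, and borane or dimethylborane, and have their barrier counted from that adduct, not from the free reactants. A barrier counts from the minimum at the reactant end of the path; all energies are electronic, at ωB97M-V/def2-TZVP//B3LYP-D3(BJ)/def2-SVP in the gas phase. 12.6 kcal/mol is the card's median barrier, and 9.7 kcal/mol to 14.0 kcal/mol holds eight of ten of its barriers. Estimating each member by the median of all the others gives a mean absolute error of 1.6 kcal/mol, and 73% of the members come out within two kcal/mol. This reaction's own estimate, made without it, is 12.5 kcal/mol. The barrier that the calculation finds for this reaction is 13.8 kcal/mol. That lies inside the span of the card's middle eight tenths. The estimate missed by 1.3 kcal/mol, too low; that is about as large as the card's mean error of 1.6 kcal/mol. At the saddle point, for H6-C7 the card's middle eight tenths run from 1.92 Å to 2.12 Å, the card's estimate is 2.03 Å, the calculated length 2.10 Å; for B6-H6 the card's middle eight tenths run from 1.24 Å to 1.26 Å, the card's estimate is 1.25 Å, the calculated length 1.24 Å.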